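Question: what is the barrier of this step, and how does its number move with the kind of energy, the level and the medium?

In `C1CC12[CH:2]=[CH:1][CH:9]=[CH:5]2.c1coc([CH:6]=[O:7])n1>>c1coc([C@H:6]2[C@@H:2]3C4(CC4)[C@@H:5]([CH:9]=[CH:1]3)[O:7]2)n1`, C2 and C5 each stand next to the spiro carbon of a cyclopropane ring, while C6 carries O7 and an oxazole ring. As drawn, from left to right, this step is a hetero-Diels-Alder reaction of a diene with a heterodienophile. Bonds C2-C6 and C5-O7 form in this step; C6-O7 drops to a single bond, C1-C9 rises to a double bond, and C2-C1 and C9-C5 drop to single bonds. At the transition state the reacting atoms form a ring of six atoms, endo.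

From the structures one would expect the aldehyde to be a poor partner for this diene, with an oxygen end that should interact only weakly. The forecaster reasoned that the oxazole ring should lower the aldehyde's empty orbital and help the carbon-carbon bond along, and that nothing would accelerate the carbon-oxygen bond without a catalyst. It expected a barrier clearly above that of an all-carbon cycloaddition. The forecaster argued that trading a strong carbon-oxygen double bond for a weaker single bond should make the step less exothermic than an all-carbon cycloaddition. It expected a reaction only moderately downhill.

What follows is electronic energy at ωB97M-V/def2-TZVP on geometries from B3LYP-D3(BJ)/def2-SVP in the gas phase, with each barrier counted from the separated molecules, wherever nothing else is named. For the step itself the calculation gives a barrier that comes to 18.4 kcal/mol in electronic energy above the separated molecules at ωB97M-V/def2-TZVP//B3LYP-D3(BJ)/def2-SVP in the gas phase. The blind forecast of 22.0 kcal/mol for the barrier in electronic energy above the separated molecules at ωB97M-V/def2-TZVP//B3LYP-D3(BJ)/def2-SVP in the gas phase was 3.6 kcal/mol too high.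

Now the kinds of energy, beginning from that bare electronic value. Next stands a barrier that comes to 19.8 kcal/mol in electronic energy with zero-point energy above the separated molecules at ωB97M-V/def2-TZVP//B3LYP-D3(BJ)/def2-SVP in the gas phase. The following rung brings a barrier that comes to 19.2 kcal/mol in enthalpy above the separated molecules at ωB97M-V/def2-TZVP//B3LYP-D3(BJ)/def2-SVP in the gas phase. Then comes a barrier that comes to 32.6 kcal/mol in free energy (harmonic, 1 atm) above the separated molecules at ωB97M-V/def2-TZVP//B3LYP-D3(BJ)/def2-SVP in the gas phase. The barrier, counted from the separated molecules, rises by 14.2 kcal/mol when free energy (harmonic, 1 atm) takes the place of electronic energy at B3LYP-D3(BJ)/def2-SVP in the gas phase. The treatment of low modes brings a barrier that comes to 33.3 kcal/mol in free energy (low modes after Grimme, 1 atm) above the separated molecules at ωB97M-V/def2-TZVP//B3LYP-D3(BJ)/def2-SVP in the gas phase. The standard state of a free energy for dissolved molecules is a concentration of a mole per litre for each species. That change of standard state brings a barrier that comes to 30.7 kcal/mol in free energy (harmonic, 1 M) above the separated molecules at ωB97M-V/def2-TZVP//B3LYP-D3(BJ)/def2-SVP in the gas phase. Applied to the low-mode treatment, it brings a barrier that comes to 31.4 kcal/mol in free energy (low modes after Grimme, 1 M) above the separated molecules at ωB97M-V/def2-TZVP//B3LYP-D3(BJ)/def2-SVP in the gas phase.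

The level of theory is the next thing to vary. One set of structures, the saddle point and the minima on both sides as optimised at B3LYP-D3(BJ)/def2-SVP, gives a barrier in electronic energy above the separated molecules in the gas phase of 16.6 kcal/mol at B3LYP-D3(BJ)/def2-SVP, 20.6 kcal/mol at B3LYP-D3(BJ)/def2-TZVP, 20.1 kcal/mol at M06-2X/def2-TZVP and 18.4 kcal/mol at ωB97M-V/def2-TZVP. Counted against the first of these, going from B3LYP-D3(BJ)/def2-SVP to B3LYP-D3(BJ)/def2-TZVP//B3LYP-D3(BJ)/def2-SVP, in electronic energy in the gas phase, raises the barrier, counted from the separated molecules, by 4.0 kcal/mol. Likewise, going from B3LYP-D3(BJ)/def2-SVP to M06-2X/def2-TZVP//B3LYP-D3(BJ)/def2-SVP, in electronic energy in the gas phase, raises the barrier, counted from the separated molecules, by 3.5 kcal/mol.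

The medium comes last. For acetonitrile, at B3LYP-D3(BJ)/def2-SVP, in electronic energy, a conductor-like polarizable continuum model of acetonitrile in place of the gas phase moves the barrier, counted from the separated molecules, by 0.0 kcal/mol: the two values count as about the same. Alongside it, at B3LYP-D3(BJ)/def2-SVP, in electronic energy, the SMD (solvation model based on density) continuum model of acetonitrile in place of the gas phase moves the barrier, counted from the separated molecules, by 0.9 kcal/mol: the two values count as about the same. For toluene, at B3LYP-D3(BJ)/def2-SVP, in electronic energy, a conductor-like polarizable continuum model of toluene in place of the gas phase moves the barrier, counted from the separated molecules, by 0.0 kcal/mol: the two values count as about the same. Alongside that, at B3LYP-D3(BJ)/def2-SVP, in electronic energy, the SMD (solvation model based on density) continuum model of toluene in place of the gas phase raises the barrier, counted from the separated molecules, by 1.2 kcal/mol.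

The step leads to the product `C1=C[C@H]2O[C@@H](c3ncco3)[C@@H]1C21CC1`. It has a reaction energy of -3.5 kcal/mol in electronic energy between the minima at the two ends of the path at ωB97M-V/def2-TZVP//B3LYP-D3(BJ)/def2-SVP in the gas phase. It also has a reaction energy of 2.7 kcal/mol in electronic energy between the minima at the two ends of the path at B3LYP-D3(BJ)/def2-SVP in the gas phase. The separated partners give a reaction energy of -8.8 kcal/mol in electronic energy between the separate, relaxed molecules of the two sides at ωB97M-V/def2-TZVP//B3LYP-D3(BJ)/def2-SVP in the gas phase. The blind forecast of -11.0 kcal/mol for the reaction energy in electronic energy between the separate, relaxed molecules of the two sides at ωB97M-V/def2-TZVP//B3LYP-D3(BJ)/def2-SVP in the gas phase was 2.2 kcal/mol too low.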